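The bonds I have to make in `FC(F)(F)[C:8]#[N+:6][S-:5].CO[C@@H](C)[CH:9]=[O:2]>>CO[C@@H](C)[C@@H:9]1[C:8](C(F)(F)F)=[N:6][S:5][O:2]1` are C8-C9 and S5-O2. Reading the two sides, C8-N6 is drawn as a triple bond on the left and a double bond on the right, and C9-O2 drops to a single bond. The product carries a five-membered ring holding two carbons, one nitrogen, one sulfur and one oxygen. The trifluoromethyl group stands on C8 and the methoxy-bearing side chain on C9.

The step drawn here, read from left to right, is a 1,3-dipolar cycloaddition of a nitrile sulfide to a carbonyl group. This way round is computed here as a rival to the other one; whether partners of these two kinds take it in an experiment is not said here.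

When I plan a reaction, I want one figure for the climb, yet one saddle point can be quoted in several ways. What does the climb cost, and which figure goes in my notebook? How does that figure move when I change the kind of energy, the method or the surrounding medium?

The level is ωB97M-V/def2-TZVP//B3LYP-D3(BJ)/def2-SVP in the gas phase and the energies are given in electronic energy, unless something else is named; a barrier is counted from the separated molecules. My starting figure is a barrier in electronic energy above the separated molecules at ωB97M-V/def2-TZVP//B3LYP-D3(BJ)/def2-SVP in the gas phase that comes to 9.4 kcal/mol. Now I add the corrections one at a time. The first correction brings a barrier in electronic energy with zero-point energy above the separated molecules at ωB97M-V/def2-TZVP//B3LYP-D3(BJ)/def2-SVP in the gas phase that comes to 10.7 kcal/mol. Next in line stands a barrier in enthalpy above the separated molecules at ωB97M-V/def2-TZVP//B3LYP-D3(BJ)/def2-SVP in the gas phase that comes to 9.9 kcal/mol.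

The next figure is the one that goes into a rate equation: the cost, with heat and motion counted in, of taking the starting molecules up to the saddle point. The plain vibrational treatment gives a barrier in free energy (harmonic, 1 atm) above the separated molecules at ωB97M-V/def2-TZVP//B3LYP-D3(BJ)/def2-SVP in the gas phase that comes to 24.7 kcal/mol. With the low modes handled separately, the calculation arrives at a barrier in free energy (low modes after Grimme, 1 atm) above the separated molecules at ωB97M-V/def2-TZVP//B3LYP-D3(BJ)/def2-SVP in the gas phase that comes to 24.7 kcal/mol. Then comes the choice of standard state. The plain treatment now gives a barrier in free energy (harmonic, 1 M) above the separated molecules at ωB97M-V/def2-TZVP//B3LYP-D3(BJ)/def2-SVP in the gas phase that comes to 22.8 kcal/mol. Its partner with the low modes handled separately is a barrier in free energy (low modes after Grimme, 1 M) above the separated molecules at ωB97M-V/def2-TZVP//B3LYP-D3(BJ)/def2-SVP in the gas phase that comes to 22.8 kcal/mol.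

Now I keep the geometries and swap the method. Across the methods, the barrier in electronic energy above the separated molecules in the gas phase, always with the saddle point and the minima on both sides as optimised at B3LYP-D3(BJ)/def2-SVP, comes to 5.3 kcal/mol at B3LYP-D3(BJ)/def2-SVP, 4.2 kcal/mol at PBE0-D3(BJ)/def2-SVP, 10.9 kcal/mol at ωB97X-D/6-311+G(d,p) and 9.4 kcal/mol at ωB97M-V/def2-TZVP. Taking one of them on its own, set against B3LYP-D3(BJ)/def2-SVP, ωB97X-D/6-311+G(d,p)//B3LYP-D3(BJ)/def2-SVP raises the barrier, counted from the separated molecules, by 5.6 kcal/mol, both in electronic energy in the gas phase.

Last comes the surrounding medium, with two continuum models applied to each of two solvents. For the first solvent, going from the gas phase to a conductor-like polarizable continuum model of acetonitrile at B3LYP-D3(BJ)/def2-SVP, in electronic energy, raises the barrier, counted from the separated molecules, by 2.2 kcal/mol. The other model of that solvent tells us that going from the gas phase to the SMD (solvation model based on density) continuum model of acetonitrile at B3LYP-D3(BJ)/def2-SVP, in electronic energy, raises the barrier, counted from the separated molecules, by 2.6 kcal/mol. Turning to the second solvent, going from the gas phase to a conductor-like polarizable continuum model of toluene at B3LYP-D3(BJ)/def2-SVP, in electronic energy, raises the barrier, counted from the separated molecules, by 1.2 kcal/mol. Its other model completes the set: going from the gas phase to the SMD (solvation model based on density) continuum model of toluene at B3LYP-D3(BJ)/def2-SVP, in electronic energy, raises the barrier, counted from the separated molecules, by 1.9 kcal/mol.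

Where does the step lead? The path runs to a -17.1 kcal/mol reaction energy in electronic energy between the minima at the two ends of the path at B3LYP-D3(BJ)/def2-SVP in the gas phase. The step delivers a -31.8 kcal/mol reaction energy in electronic energy between the minima at the two ends of the path at ωB97M-V/def2-TZVP//B3LYP-D3(BJ)/def2-SVP in the gas phase.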